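Which groups sit on or next to the reacting atoms? The drawing holds the answer: `CCC(=O)/[CH:9]=[CH:1]/[CH2:2][S@:5](C)=[O:3]>>CCC(=O)[C@@H:9]([CH:1]=[CH2:2])[O:3][S:5]C`.

The step drawn here, read from left to right, is a [2,3]-sigmatropic rearrangement of an allylic sulfoxide or selenoxide (the Mislow-Evans type).

What is the reactant? It is an open chain. A propanoyl group sits on C9, which bears one hydrogen and is joined by a double bond to C1, which also bears one hydrogen. The propanoyl group and C2 are drawn trans across that double bond. C2 is a methylene carbon between C1 and S5. S5 carries a methyl group and the oxygen O3, drawn with a double bond, and the sulfur is drawn as a stereocentre.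

Which atoms take part? There are five: C9, C1, C2, S5 and O3. The propanoyl group on C9 and the methyl group on S5 keep all their own bonds as drawn.

Which bonds are made and lost? One bond forms: C9-O3, between the carbon that bears the propanoyl group and the oxygen on sulfur. One bond breaks: C2-S5, the link from the sulfur to the methylene carbon. Three bonds change their order. C1-C2 rises to a double bond, C9-C1 drops to a single bond, and S5-O3 drops to a single bond.

What shape do the reacting atoms take at the saddle point? There, C9, C1, C2, S5 and O3 form a ring of five atoms, and the carbonyl of the propanoyl group is s-cis to the reacting C9-C1 double bond.

What is new in the product? C9 bears O3, a vinyl group and the propanoyl group, and the mark of configuration stands at C9, where the reactant has it at S5.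

B3LYP-D3(BJ)/def2-SVP, gas phase, for energies, geometries and harmonic frequencies alike; in this class one molecule passes through the saddle point, and both barriers count from the reactant at its lowest located minimum.

Vibrations keep half a quantum each even at absolute zero: the zero-point energy; its change on the way to the saddle point goes into the barrier.

A correction of -1.1 kcal/mol leads from 13.5 kcal/mol in electronic energy to 12.4 kcal/mol with zero-point energy.

Over 114 counted reactions of the class: a median of -0.7 kcal/mol, -1.0 kcal/mol to -0.5 kcal/mol for four in five.

Taking 0.7 kcal/mol off the electronic barrier of each of these reactions gave the one with zero-point energy to within 0.3 kcal/mol in at least four cases in five: the margin to keep.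

13.5 kcal/mol less 0.7 kcal/mol leaves 12.8 kcal/mol; computed: 12.4 kcal/mol; the gap, 0.4 kcal/mol, lies outside the margin. B3LYP-D3(BJ)/def2-SVP puts this step's electronic barrier too low: on the same geometries ωB97M-V/def2-TZVP gives 27.7 kcal/mol.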